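`C[c:10]1[n:5][n:9][cH:2][n:4][n:3]1.C1CC1[CH:8]=[CH2:11]>>C[C@@:10]12[N:5]=[N:9][C@@H:2]([N:4]=[N:3]1)[CH2:11][C@H:8]2C1CC1`

`C[c:10]1[n:5][n:9][cH:2][n:4][n:3]1.FC(F)(F)C(F)(F)[CH:8]=[CH2:11]>>C[C@@:10]12[N:5]=[N:9][C@@H:2]([N:4]=[N:3]1)[CH2:11][C@H:8]2C(F)(F)C(F)(F)F`

As drawn, from left to right, either reaction is a Diels-Alder reaction of an azine with an alkene or allene.

One group is all that differs between the two structures: the substituent on C8 of the alkene. In the cyclopropyl member it is a ring of three carbons, attached through one of them. In the pentafluoroethyl member it is a two-carbon chain, with two fluorines on the carbon attached to C8 and three on the outer carbon. The other partner is the same molecule in both members: a tetrazine, a six-membered ring of four nitrogens and two carbons, with a methyl group on one carbon and a hydrogen on the other. C10 carries the methyl group and C2 carries the hydrogen; they face each other across the ring. C11 is the methylene end of the alkene.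

Two new bonds form in each member: C10-C8 and C2-C11. The varied group therefore sits directly on an atom that gains a bond. No bond breaks outright. C8-C11 drops to a single bond. In the ring, C10-N3, C10-N5, C2-N4 and C2-N9 drop to single bonds, while N3-N4 and N5-N9 rise to double bonds.

Each product is a bridged bicycle with C10 and C2 as bridgeheads, linked by three two-atom bridges: N3-N4, N5-N9 and C8-C11. C10 keeps its methyl group, C2 its hydrogen and C8 its cyclopropyl or pentafluoroethyl group.

A barrier means, for both members, the height above the separated molecules; no structure is optimised anew for the other kind of energy: geometries and harmonic frequencies are those of B3LYP-D3(BJ)/def2-SVP; at 1.0 kcal/mol or less a gap counts as too close to call; the numbers compared are barriers at B3LYP-D3(BJ)/def2-SVP in the gas phase; 298.15 K and 1 atm, ideal gas, are the conditions of the free energies; from two separated molecules a barrier in free energy also counts the free motion that is lost when the two move as one at the saddle point, which the electronic energy leaves out.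

In electronic energy the calculation gives 10.0 kcal/mol for the cyclopropyl member and 11.8 kcal/mol for the pentafluoroethyl member; the gap is 1.8 kcal/mol, and the lower barrier is the cyclopropyl member's.

The barriers in free energy are 26.5 kcal/mol for the cyclopropyl member and 28.8 kcal/mol for the pentafluoroethyl member; the cyclopropyl member's is the lower by 2.3 kcal/mol.

Between electronic energy and free energy the two barriers move by +16.5 kcal/mol (the cyclopropyl member) and +17.0 kcal/mol (the pentafluoroethyl member); with its sign, as the pentafluoroethyl member's barrier less the cyclopropyl member's, the gap reads +1.8 kcal/mol and then +2.3 kcal/mol: a move of 0.5 kcal/mol.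

Taking the counted pairs of the class together, 319 pairs of 277 reactions, a barrier's move has a median size of 15.9 kcal/mol, a gap's move one of 0.6 kcal/mol, and eight of ten gaps move by no more than 1.1 kcal/mol; where the gap is called in electronic energy, in 193 pairs, the order holds in free energy in 157, turns in none and is too close to call in 36; the class's count takes in this pair too.

Where a further pair of the class comes in, the gap in free energy is usually found within 1.1 kcal/mol of the gap in electronic energy; the barriers themselves move at least twice as far: 15.9 kcal/mol in the median against 0.6 kcal/mol; these numbers are on the change of the kind of energy alone, not on how true the harmonic treatment is.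

Here the gap moves by 0.5 kcal/mol, which is within the allowance of 1.1 kcal/mol; the pair's order holds: the cyclopropyl member has the lower barrier in electronic energy and in free energy.

How often such an estimate holds was counted on some computed cases of the class; for further cases it may hold less often.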